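`CC(=O)OCC[C@@:1]1([O:8]C)[N:7]=[N:5]1`

Student: What actually happens to this three-membered ring when it loses its nitrogen?

Tutor: How far apart do C1, N7 and N5 stand at the top of the climb? Start from the drawing, `CC(=O)OCC[C@@:1]1([O:8]C)[N:7]=[N:5]1>>CC(=O)OCC[C:1][O:8]C.[N:7]#[N:5]`. As drawn, from left to right, this step is a loss of dinitrogen from a diazirine to a carbene.

Read the left side slowly. C1 is bonded to N7 and N5, and those two nitrogens are joined to each other by a double bond. C1 also carries a methoxy group through O8 and a chain of two methylene groups ending at the ester group. On the right, C1 keeps only the oxygen and the chain, while N7 and N5 leave as a separate molecule with a triple bond between them. So C1-N7 breaks, C1-N5 breaks, and no bond forms as drawn. That leaves some questions open. Do the two breaking bonds stretch alike? Where between reactant and product does the transition state lie? What happens at the oxygen beside the carbon?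

Begin with the ring. The starting structure has a C1-N7 distance of 1.45 Å at the reactant end of the path and a C1-N5 distance of 1.46 Å. Now go to the top of the climb, where C1-N7 at the transition state, 1.71 Å, is shorter than C1-N5, 2.01 Å.

To say how far each bond has come, we need bond orders, and charges are IAO charges and bond orders are Wiberg bond orders in the IAO basis. The bond order of C1-N5 at the transition state, 0.52, is smaller than that of C1-N7, 0.68. C1-N7 has made 28% of its change in bond order at the transition state, and C1-N5 has made 44% of its change in bond order. The two breaking bonds have made 36% of their change in bond order on average. The saddle point is early, and the path has a single stage.

What about the two nitrogens, drawn double on the left and triple on the right? The transition state has an N7-N5 bond order of 2.32 at the transition state. For the oxygen, drawn with a single bond to the carbon on both sides, the same structure has an O8-C1 bond order of 1.27. And what of the charge on the carbon that is giving up its nitrogens? The calculation places 0.33 e on C1 at the reactant end of the path and 0.15 e on C1 at the transition state.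

Now, how high is the climb, and where does the step end? Energies are given in free energy (low modes after Grimme, 1 atm) at B3LYP-D3(BJ)/def2-SVP in the gas phase, unless something else is named, and a barrier is counted from the reactant at its lowest located minimum. The calculation gives a 26.5 kcal/mol barrier in free energy (low modes after Grimme, 1 atm) above the reactant at its lowest located minimum at B3LYP-D3(BJ)/def2-SVP in the gas phase. The step ends with a reaction energy of -8.9 kcal/mol in free energy (low modes after Grimme, 1 atm) between the separate, relaxed molecules of the two sides at B3LYP-D3(BJ)/def2-SVP in the gas phase. With the geometries unchanged, a better level, ωB97M-V/def2-TZVP, gives this step a reaction energy of -16.6 kcal/mol in free energy.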